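Let us look at what sits on the reacting atoms as drawn. In `C[c:9]1[n:2][cH:4][cH:7][n:5][n:1]1` we have a six-membered ring with three nitrogens, and the methyl group sits on C9, flanked by N1 and N2. Going round the ring from C9 we pass N2, C4, C7, N5 and N1, so C7 carries a hydrogen and has C4 and N5 as neighbours. In `CN(C)[CH:3]=[CH2:10]` the dimethylamino group sits on C3, and C10 is the bare methylene end. The product we write on the board is `CN(C)[C@@H:3]1[C@H:7]2[CH:4]=[N:2][C@:9](C)([N:1]=[N:5]2)[CH2:10]1`. Two bonds form, C9-C10 and C7-C3, and these join the two partners into a bicycle. In the drawn product N1 and N5 share a double bond, N2 and C4 share another, and C10-C3 drops to a single bond.

What would one expect from these structures alone? The forecaster reasoned that the dimethylamino group pushes electron density onto C10, which would make C10 the attacking end. It reasoned that C9 should be the most electron-poor ring carbon because C9 sits between N1 and N2. The forecaster expected the match between C10 and C9 to be much stronger than that between C3 and C7, and it expected C9-C10 to change first. The forecaster argued that the strong donor and the nitrogen-rich ring should make the step facile. It reasoned that the step should release a great deal of energy, and it concluded that the transition state should lie early. The forecaster pictured a zwitterion-like stretch past the transition state. It expected C9-C10 to be essentially formed in that stretch before C7-C3 closes. It concluded that the path would run in two stages through a single transition state.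

Now we walk the path from the reactant end toward the product end. Before any height goes on the board, a word on the energies: what follows is electronic energy at B3LYP-D3(BJ)/def2-SVP in the gas phase wherever nothing else is named, with each barrier counted from the complex of the two partners. And for how far each bond has come, the bond orders are of Wiberg's kind, in the IAO basis.

How high is the top of the climb? The calculation arrives at a 20.4 kcal/mol barrier in electronic energy above the complex of the two partners at B3LYP-D3(BJ)/def2-SVP in the gas phase. Beside it stands a 22.4 kcal/mol barrier in electronic energy above the complex of the two partners at ωB97M-V/def2-TZVP//B3LYP-D3(BJ)/def2-SVP in the gas phase. The blind forecast of 12.0 kcal/mol for the barrier in electronic energy above the complex of the two partners at B3LYP-D3(BJ)/def2-SVP in the gas phase came out 8.4 kcal/mol too low.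

Where does this summit stand along the way? The transition state comes at 41% of the stretch of the path in which the bonds change. The blind forecast that the transition state would be early holds: judged by how far the bond changes have come, the transition state is early.

Beyond the summit, what do the two new contacts look like? 50% into the stretch of the path in which the bonds change, the electronic energy at B3LYP-D3(BJ)/def2-SVP in the gas phase stands at 19.7 kcal/mol above the complex of the two partners; C9-C10 is 1.74 Å long (bond order 0.71), C7-C3 is 2.53 Å long (0.22).

Now we go to the far end of the stretch and look at the same two pairs of carbons once more. 98% into that stretch the energy stands at 6.9 kcal/mol; C9-C10 is 1.57 Å long (bond order 0.93), C7-C3 is 1.75 Å long (0.78).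

Do the two new bonds change together or one after the other? C9-C10 reaches half of its change at 36% of the stretch of the path in which the bonds change, and C7-C3 reaches half of its change at 73% of that stretch. Turning to the sequence, the blind forecast that C9-C10 would change before C7-C3 along the path holds: along the path C7-C3 lags behind C9-C10.

And the shape of the whole path: the forecast that the path would run in two stages does not hold: the path runs in one stage.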